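In `C=CC[N+:5](=[CH2:3])[O-:1]` the reacting carbon C3 is an unsubstituted methylene end, doubly bonded to N5, which carries the allyl group and the formally negative oxygen O1. In `C[C:6]#[C:9]Br` the triple bond joins C6, which bears a methyl group, to C9, which bears bromine. The product `C=CC[N:5]1[CH2:3][C:9](Br)=[C:6](C)[O:1]1` contains a five-membered ring. To reach it, C3-C9 forms and O1-C6 forms in the same step, C3-N5 drops to a single bond, and the triple bond between C9 and C6 is drawn as a double bond in the ring.

The forecaster judged the methylene nitrone to be a small and reactive partner. It reasoned that an alkyne would be somewhat harder to engage than an alkene, since the linear unit would have to bend. Bromine was expected to help electronically, and the methyl group was expected to get in the way at the carbon that meets oxygen. For the reaction energy the forecaster argued that trading two pi bonds for two sigma bonds should release much energy, and that the ring should cost little of it.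

For what follows, energies are given in electronic energy at ωB97M-V/def2-TZVP//B3LYP-D3(BJ)/def2-SVP in the gas phase, unless something else is named, and a barrier is counted from the separated molecules. The saddle point lies at an 11.9 kcal/mol barrier in electronic energy above the separated molecules at ωB97M-V/def2-TZVP//B3LYP-D3(BJ)/def2-SVP in the gas phase. On the height of this climb, the blind forecast of 17.0 kcal/mol for the barrier in electronic energy above the separated molecules at ωB97M-V/def2-TZVP//B3LYP-D3(BJ)/def2-SVP in the gas phase lies 5.1 kcal/mol over the calculated value. Across the whole step the calculation finds a reaction energy in electronic energy between the separate, relaxed molecules of the two sides at ωB97M-V/def2-TZVP//B3LYP-D3(BJ)/def2-SVP in the gas phase that comes to -57.2 kcal/mol. The blind forecast of -40.0 kcal/mol for the reaction energy in electronic energy between the separate, relaxed molecules of the two sides at ωB97M-V/def2-TZVP//B3LYP-D3(BJ)/def2-SVP in the gas phase lies 17.2 kcal/mol over the calculated value.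

The same saddle point can be quoted in other kinds of energy. Zero-point energy is the vibrational energy that a molecule keeps even in its lowest vibrational state. With that term included, going from electronic energy to electronic energy with zero-point energy at B3LYP-D3(BJ)/def2-SVP in the gas phase raises the barrier, counted from the separated molecules, by 1.1 kcal/mol. For the next kind, going from electronic energy to enthalpy at B3LYP-D3(BJ)/def2-SVP in the gas phase moves the barrier, counted from the separated molecules, by 0.7 kcal/mol, which counts as about the same. The harmonic free energy comes out as a 24.4 kcal/mol barrier in free energy (harmonic, 1 atm) above the separated molecules at ωB97M-V/def2-TZVP//B3LYP-D3(BJ)/def2-SVP in the gas phase. With the low modes treated after Grimme the result is a 25.2 kcal/mol barrier in free energy (low modes after Grimme, 1 atm) above the separated molecules at ωB97M-V/def2-TZVP//B3LYP-D3(BJ)/def2-SVP in the gas phase. Changing the standard state as well leads to a 23.3 kcal/mol barrier in free energy (low modes after Grimme, 1 M) above the separated molecules at ωB97M-V/def2-TZVP//B3LYP-D3(BJ)/def2-SVP in the gas phase.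

The remaining choice is the starting point of the count. With the second starting point, the optimised structures yield a 17.5 kcal/mol barrier in electronic energy above the complex of the two partners at ωB97M-V/def2-TZVP//B3LYP-D3(BJ)/def2-SVP in the gas phase. In free energy the corresponding value is a 19.3 kcal/mol barrier in free energy (low modes after Grimme, 1 M) above the complex of the two partners at ωB97M-V/def2-TZVP//B3LYP-D3(BJ)/def2-SVP in the gas phase.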